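`C[CH:3]1[C:2](C)([N:1]=O)[C:7]1(C)N`

The three-membered ring of the reactant holds C2, C3 and C7. C2 carries the nitroso group, through N1, and a methyl group; C7 carries an amino group and a methyl group; C3 carries a methyl group and a hydrogen. The reaction as drawn is `C[CH:3]1[C:2](C)([N:1]=O)[C:7]1(C)N>>C[CH:3]([N:1]=O)/[C:2](C)=[C:7](/C)N`. C3-N1 forms, while C7-C3 and C2-N1 break, and C2-C7 rises to a double bond; the nitroso group thus ends on C3 and the amino group on the new double bond.

The forecaster pictured the nitroso group leaving C2 with the electron pair staying on nitrogen. It reasoned that an electron-poor C2 would open to an allyl-like array over C3, C2 and C7, and that the amino group on C7 would stabilize that array. The nitrogen would then close onto C3, the other terminus of that array. The forecaster expected C2-N1 to loosen first, C7-C3 to open next and C3-N1 to form last. It expected a path in two stages: bonds breaking and charge separating in the first, nitrogen recapture at C3 in the second. The transition state should sit near the middle of the path, with the old carbon-nitrogen bond largely gone and the new one barely begun. The forecaster reasoned that the cost of the barrier should lie in cleaving the carbon-nitrogen bond and opening the ring, since both would have to precede the gain from the new bonds.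

Here barriers are counted from the minimum at the reactant end of the path; unless something else is named they are given in electronic energy, in the gas phase, at B3LYP-D3(BJ)/def2-SVP. Throughout, the bond orders are of Wiberg's kind, in the IAO basis and the charges are IAO charges. The bond to watch is C7-C3: at 25% of the stretch of the path in which the bonds change the electronic energy at B3LYP-D3(BJ)/def2-SVP in the gas phase is 30.1 kcal/mol above the minimum at the reactant end of the path, with C3-N1 at 2.29 Å (bond order 0.16), C7-C3 at 1.93 Å (0.59), C2-N1 at 1.46 Å (0.98). The forecast that C2-N1 would loosen first does not hold: C7-C3 opens ahead of it.

Where does the transition state lie? The transition state comes at 63% of the stretch of the path in which the bonds change. The blind forecast that the transition state would be central holds: judged by how far the bond changes have come at the transition state, 50% on average (under 40% early, over 60% late), the transition state is central; the per cent of the stretch says where it lies on the way, which is another measure.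

How high is the barrier? The calculation gives a barrier of 45.0 kcal/mol in electronic energy above the minimum at the reactant end of the path at ωB97M-V/def2-TZVP//B3LYP-D3(BJ)/def2-SVP in the gas phase. On the path itself the figure is a barrier of 37.0 kcal/mol in electronic energy above the minimum at the reactant end of the path at B3LYP-D3(BJ)/def2-SVP in the gas phase. The blind forecast of 33.0 kcal/mol for the barrier in electronic energy above the minimum at the reactant end of the path at B3LYP-D3(BJ)/def2-SVP in the gas phase came out 4.0 kcal/mol too low.

Do the bonds change together or one after the other? Along the path C3-N1 lags behind C7-C3. The blind forecast that the path would run in two stages does not hold: along the path the bonds change in one stage. For the two bonds to nitrogen, the forecast that C2-N1 would change before C3-N1 along the path is one that the numbers lean against: they put C3-N1 ahead, though not by enough on every measure for a firm call.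

On the descent the bond to watch is C2-N1: at 99% of the stretch of the path in which the bonds change the electronic energy at B3LYP-D3(BJ)/def2-SVP in the gas phase is 7.1 kcal/mol above the minimum at the reactant end of the path, with C3-N1 at 1.48 Å (bond order 0.97), C7-C3 at 2.47 Å (0.01), C2-N1 at 2.01 Å (0.24). At 99% of that stretch the path is not yet at its end: the energy there lies 16.3 kcal/mol above the minimum at the product end of the path. The step has a reaction energy of -9.2 kcal/mol in electronic energy between the minima at the two ends of the path at B3LYP-D3(BJ)/def2-SVP in the gas phase.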